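Let us write on the board what the forecaster saw: `Cc1cncc(OC[C@H]2CC[N@H+:4]2[C@@](Oc2ccccc2)(OC(C)(C)C)[O-:1])c1.[O:9]=[c:10]1[nH:6]cccc1>>C1C[C@H](COc2cc(C)cnc2)[N:4]1[C@@](Oc1ccccc1)(OC(C)(C)C)[OH:1].[c:10]1([OH:9])[n:6]cccc1`.

The first thing the forecaster pictured was the pyridone as a two-ended shuttle laid across the substrate. Before we go on with that thought, let us read the drawing. The substrate holds a four-membered ring with one nitrogen in it. A formal positive charge sits on that ring nitrogen, N4, and N4 bears H4. The same molecule carries a formal negative charge on O1, and O1 is bonded to a carbon that also bears N4, a phenoxy oxygen and a tert-butoxy oxygen. In the pyridone, H6 sits on the ring nitrogen N6. On the right of the arrow, O1 carries the former H6, O9 carries the former H4, and N6 bears no hydrogen. Two bonds form, O1-H6 and H4-O9, and two break, N4-H4 and N6-H6. O9-C10, drawn double on the left, turns into a single bond on the right.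

In kind, the step is a proton relay via 2-pyridone which converts a zwitterionic tetrahedral adduct into the neutral one.

How high should such a relay stand, and what should its transition state look like? The forecaster reasoned that a charge-separated reactant would be poorly stabilised. It reasoned that neutralising those charges should release energy, so the intrinsic barrier should ease. O1 was thought to be a very strong base. The forecaster argued that N4 would be a fairly good proton donor, on the mistaken premise that its small ring should weaken it as a base; an azetidine is in fact about as basic as a comparable open-chain amine. The forecaster assumed that the pyridone would be bound at both ends, so little reorganisation should be needed. The forecaster expected the pull of O1 on H6 to leave O9 with anion character, and O9 would then strip H4 from N4 readily. Since the step should release energy, the forecaster expected a transition state somewhat early for H4. It guessed a moderately stretched N4-H4 and a long H4-O9. It guessed a figure for the barrier too.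

Now we turn to the calculation.

The source of both geometries and energies is OrbMol v2, a neural network potential.

Counting starts at the minimum on the reactant side, in gas-phase electronic energy, unless noted; at the reactant end the molecules form a single complex.

Where does H4 stand at the transition state? The reactant has N4-H4 at 1.05 Å at the path's reactant end, and the saddle point has N4-H4 measuring 1.22 Å at the saddle point. The guess of 1.20 Å for N4-H4 proved 0.02 Å too short.

The new partner of H4 is O9. In the product we read H4-O9 measuring 1.00 Å at the end of the path, and at the saddle point we read H4-O9 measuring 1.27 Å at the transition state. The forecast of 1.35 Å for H4-O9 came out 0.08 Å too long.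

What of H6, the other proton? In the reactant we find N6-H6 measuring 1.05 Å at the path's reactant end, and the saddle point shows N6-H6 of length 1.30 Å at the transition state. On the receiving side the product has O1-H6 of length 1.00 Å at the path's product end, and the saddle point has O1-H6 at 1.19 Å in the transition state. For the two breaking bonds, N6-H6 in the transition state, 1.30 Å, is longer than N4-H4, 1.22 Å. For the two forming bonds, O1-H6 at the transition state, 1.19 Å, is shorter than H4-O9, 1.27 Å.

We want a second measure of these four bonds. GFN2-xTB yielded the Wiberg bond orders. Around H4 the saddle point has N4-H4 with a bond order of 0.50 at the transition state and H4-O9 with a bond order of 0.38. Around H6 we read N6-H6 with a bond order of 0.41 and O1-H6 with a bond order of 0.46. Beside them we write O9-C10 with a bond order of 1.33.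

Last come the energies. For the step as drawn, the computation finds a -1.6 kcal/mol reaction energy, from the first minimum to the last, where the products lie together as one complex. And the height of the saddle point? We write down a barrier of 5.2 kcal/mol. The blind forecast of 3.0 kcal/mol for the barrier was 2.2 kcal/mol too low. The barrier belongs to a single starting conformer. The potential aims to copy ωB97M-V with def2-TZVPD. One shift fitted to DFT on like steps lowered the energy of the saddle point by three tenths of a kcal/mol.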